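At the reactant end of the path, before any bond has started to change, the molecule is an open-chain ether, and the reaction as drawn runs `FC(F)(F)C(F)(F)[C@H:8]([C:5]#[CH:1])[O:3][CH:9]=[CH2:4]>>FC(F)(F)C(F)(F)[CH:8]=[C:5]=[CH:1][CH2:4][CH:9]=[O:3]`. As drawn, from left to right, this step is a propargyl Claisen-type [3,3]-sigmatropic rearrangement to an allene. In the reactant `[CH:1]#[C:5][C@H:8]([O:3][CH:9]=[CH2:4])C(F)(F)C(F)(F)F`, O3 links two carbon units. On one side stands a vinyl group: C9, which carries one hydrogen and is bonded to O3, is joined by a double bond to C4, the methylene end. On the other side stands C8, a stereocentre as drawn, which carries one hydrogen, a pentafluoroethyl group and an ethynyl group. That ethynyl group consists of C5, bonded to C8, and C1, the terminal carbon with its one hydrogen, joined by a triple bond. The pentafluoroethyl group is attached directly to the reacting atom C8, and its five fluorine atoms are carried by the two carbons of that group. C4 and C1 begin unbonded, at the two ends of the chain C4, C9, O3, C8, C5, C1. In the step one bond forms and one breaks: the new bond C4-C1 forms, and O3-C8 breaks. The other four changes lie in the bonds along the chain. C9-O3 rises to a double bond, C4-C9 drops to a single bond, C8-C5 rises to a double bond, and C5-C1 goes from a triple bond to a double bond. At the saddle point the reacting atoms form a ring of six atoms. The product `[O:3]=[CH:9][CH2:4][CH:1]=[C:5]=[CH:8]C(F)(F)C(F)(F)F` holds the same atoms with a new connectivity. O3 is now the oxygen of an aldehyde, with C9 as its carbonyl carbon. C4 is a methylene group between C9 and C1. C8, C5 and C1 make up the allene, with C5 as its middle atom, bonded to no hydrogen. C1 carries one hydrogen and C4, and C8 carries one hydrogen and the pentafluoroethyl group, which stays on C8 through the step. Counted from the minimum at the reactant end of the path, the energies are electronic, at B3LYP-D3(BJ)/def2-SVP in the gas phase; how far a bond has come is measured by the share made of its change in Wiberg bond order from end to end of the path. 25.6 kcal/mol up to the saddle point, -27.1 kcal/mol from end to end of the path. The saddle point in numbers: C4-C1 2.13 Å (bond order 0.38) and O3-C8 1.73 Å (bond order 0.55). The 120 steps of its class, computed alike, have a median of 38% for how far the two forming and breaking bonds have come at the saddle point, and eight of ten lie between 32% and 41%; here it is 40% on the mean: this step lies at the upper edge of that span, within a point of its end. Of these steps the half with a reaction energy of -24.9 kcal/mol or under has its saddle points at a median of 37%, the other half at 40%: in this class the bonds have come less far at the saddle points of the more downhill steps; this step is of the more downhill half. Beside two other classes computed alike, from the most downhill on, each with its median reaction energy and the median of how far the bonds have come at its saddle points: 57 steps of the kind a 1,3-dipolar cycloaddition of an azomethine imine to an alkyne: -58.7 kcal/mol, 24%; this step's own class, 120 steps: -24.9 kcal/mol, 38%; 58 steps of the kind a 1,5-electrocyclisation of a vinyldiazo compound to a 3H-pyrazole: -2.4 kcal/mol, 41%. Within 6 points of the median of this step's class: there lie eight of ten or more of its steps, and so much a next step of the class has to allow for; less far the more downhill that next step is. At the more reliable ωB97M-V/def2-TZVP the median reaction energy for the 1,5-electrocyclisation of a vinyldiazo compound to a 3H-pyrazole would be about -9 kcal/mol in place of -2.4 kcal/mol.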